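`[nH]1c2c(cc(cc2)Cl)c(c1)[C@H]1[C@H]2[C@@H](c3c(ccc(Cl)c3)N1)[N:7](CCC[CH2:6][Br:5])CC2`

A: In the reactant, N7 sits in a saturated ring, bonded to a ring-junction carbon, a ring methylene and a four-carbon chain. The terminal carbon of that chain, C6, carries Br5. Drawn out, the step is `[nH]1c2c(cc(cc2)Cl)c(c1)[C@H]1[C@H]2[C@@H](c3c(ccc(Cl)c3)N1)[N:7](CCC[CH2:6][Br:5])CC2>>C1C[N+:7]2([CH2:6]C1)[C@@H]1c3cc(ccc3N[C@H]([C@@H]1CC2)c1c[nH]c2ccc(Cl)cc12)Cl.[Br-:5]`.

B: Which bonds have to change?

A: N7-C6 forms and C6-Br5 breaks. As drawn, the step is a ring closure in which an amine expels bromide from its own chain. The new ring in the product is five-membered. The product has a formal positive charge on its nitrogen, and bromide stands apart as the anion.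

B: What would one expect from the structures alone?

A: The forecaster reasoned that a neutral molecule becoming a separated cation and anion should pay for that charge. It argued that the short tether should hold N7 near C6, but that it should bar a straight approach. The forecaster expected the substituted ring-junction carbon beside N7 to add cost. It expected the lone pair on N7 to be a good donor and bromide to be a good leaving group.

B: What would that mean for the transition state?

A: The forecaster pictured a late transition state with ion-pair character. It expected C6-Br5 to be stretched well beyond its normal length and N7-C6 to be fairly short.

B: Now the computed lengths?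

A: The computed structures have a C6-Br5 separation of 1.96 Å at the path's start, and beside it N7-C6 measuring 1.53 Å at the end of the path. The saddle point shows lengths of 2.07 Å for N7-C6 and 2.47 Å for C6-Br5 in the transition state. On the nitrogen side, the guess of 2.05 Å for N7-C6 proved 0.02 Å too short. The guess of 2.55 Å for C6-Br5 turned out 0.08 Å too long.

B: How far have the two bonds changed there?

A: Wiberg bond orders stem from GFN2-xTB. They give an N7-C6 bond order of 0.30 at the transition state and a C6-Br5 bond order of 0.57. These values put the transition state earlier than the forecaster pictured.

B: How high is the barrier?

A: The energies and coordinates are those of OrbMol v2, a neural network potential. Barriers count from the reactant-side minimum, as gas-phase electronic energy, save where noted. The calculation finds a barrier that comes to 23.9 kcal/mol. The blind guess of 24.0 kcal/mol for the barrier turned out 0.1 kcal/mol too high. The barrier rests on a single starting conformer.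

B: And the energy of the product side?

A: Here the step has a reaction energy that comes to -3.4 kcal/mol from one end of the path to the other, the products lying together as an ion pair. The potential imitates ωB97M-V in def2-TZVPD.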